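What barrier does the step `CC[S@:3]([CH2:8][CH3:5])=[N:9]S(=O)(=O)c1ccc(Br)cc1>>[CH2:5]=[CH2:8].CC[S:3][NH:9]S(=O)(=O)c1ccc(Br)cc1` have at each level of theory when one set of structures serves them all?

H5-N9 forms, H5-C5 breaks and C8-S3 breaks, C5-C8 rises to a double bond, and S3-N9 drops to a single bond. In the reactant `CC[S:3]([CH2:8][CH3:5])=[N:9]S(=O)(=O)c1ccc(Br)cc1`, S3 carries two ethyl groups, and N9 bears a sulfonyl group with a para-bromophenyl ring. One of the ethyl groups is made up of C8, bonded to S3, and C5, which carries H5. Hydrogen H5 passes from C5 to N9, and the two carbons leave as `C=C`. Sulfur S3 stays bonded to N9 and keeps its other ethyl group in `CCSNS(=O)(=O)c1ccc(Br)cc1`. As drawn, from left to right, this step is a syn elimination of a sulfilimine over five centres, the nitrogen taking the beta hydrogen, giving an alkene and a sulfenamide.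

The saddle point and the minima on both sides were optimised at B3LYP-D3(BJ)/def2-SVP, and every other level here is a single point on those structures. How high does the saddle point stand above the reactant? What do the single points give? How do the two sides of the step compare at each level? And how far does each barrier lie from the value at the level of the geometry?

For the energies, the level is B3LYP-D3(BJ)/def2-SVP in the gas phase, the energies are given in electronic energy and a barrier is counted from the reactant at its lowest located minimum, unless something else is named. The optimised structures give a 23.4 kcal/mol barrier in electronic energy above the reactant at its lowest located minimum at B3LYP-D3(BJ)/def2-SVP in the gas phase. The first single point brings a 22.6 kcal/mol barrier in electronic energy above the reactant at its lowest located minimum at B3LYP/def2-SVP//B3LYP-D3(BJ)/def2-SVP in the gas phase. A second functional on that basis set gives a 25.6 kcal/mol barrier in electronic energy above the reactant at its lowest located minimum at PBE0-D3(BJ)/def2-SVP//B3LYP-D3(BJ)/def2-SVP in the gas phase. The same functional on a second basis set gives a 31.4 kcal/mol barrier in electronic energy above the reactant at its lowest located minimum at PBE0-D3(BJ)/def2-TZVP//B3LYP-D3(BJ)/def2-SVP in the gas phase. Two further functionals on that second basis set remain. One of them gives a 35.1 kcal/mol barrier in electronic energy above the reactant at its lowest located minimum at ωB97M-V/def2-TZVP//B3LYP-D3(BJ)/def2-SVP in the gas phase. The other gives a 34.7 kcal/mol barrier in electronic energy above the reactant at its lowest located minimum at ωB97X-D/def2-TZVP//B3LYP-D3(BJ)/def2-SVP in the gas phase.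

Now the two sides of the step, taken in the same order. The level of the geometry has a reaction energy that comes to 2.0 kcal/mol in electronic energy between the separate, relaxed molecules of the two sides at B3LYP-D3(BJ)/def2-SVP in the gas phase. The first single point brings a reaction energy that comes to -5.4 kcal/mol in electronic energy between the separate, relaxed molecules of the two sides at B3LYP/def2-SVP//B3LYP-D3(BJ)/def2-SVP in the gas phase. The second functional gives a reaction energy that comes to 7.1 kcal/mol in electronic energy between the separate, relaxed molecules of the two sides at PBE0-D3(BJ)/def2-SVP//B3LYP-D3(BJ)/def2-SVP in the gas phase. On the second basis set the calculation has a reaction energy that comes to 12.9 kcal/mol in electronic energy between the separate, relaxed molecules of the two sides at PBE0-D3(BJ)/def2-TZVP//B3LYP-D3(BJ)/def2-SVP in the gas phase. The next level gives a reaction energy that comes to 7.8 kcal/mol in electronic energy between the separate, relaxed molecules of the two sides at ωB97M-V/def2-TZVP//B3LYP-D3(BJ)/def2-SVP in the gas phase. The last one brings a reaction energy that comes to 8.1 kcal/mol in electronic energy between the separate, relaxed molecules of the two sides at ωB97X-D/def2-TZVP//B3LYP-D3(BJ)/def2-SVP in the gas phase.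

That leaves each barrier set against the level of the geometry, again in the same order. For the first single point, from B3LYP-D3(BJ)/def2-SVP to B3LYP/def2-SVP//B3LYP-D3(BJ)/def2-SVP the barrier, counted from the reactant at its lowest located minimum, moves by 0.8 kcal/mol: the two values count as about the same; both barriers are in electronic energy in the gas phase. With the second functional, from B3LYP-D3(BJ)/def2-SVP to PBE0-D3(BJ)/def2-SVP//B3LYP-D3(BJ)/def2-SVP the barrier, counted from the reactant at its lowest located minimum, rises by 2.2 kcal/mol; both barriers are in electronic energy in the gas phase. On the second basis set, from B3LYP-D3(BJ)/def2-SVP to PBE0-D3(BJ)/def2-TZVP//B3LYP-D3(BJ)/def2-SVP the barrier, counted from the reactant at its lowest located minimum, rises by 8.0 kcal/mol; both barriers are in electronic energy in the gas phase. For the next level, from B3LYP-D3(BJ)/def2-SVP to ωB97M-V/def2-TZVP//B3LYP-D3(BJ)/def2-SVP the barrier, counted from the reactant at its lowest located minimum, rises by 11.7 kcal/mol; both barriers are in electronic energy in the gas phase. For the last one, from B3LYP-D3(BJ)/def2-SVP to ωB97X-D/def2-TZVP//B3LYP-D3(BJ)/def2-SVP the barrier, counted from the reactant at its lowest located minimum, rises by 11.3 kcal/mol; both barriers are in electronic energy in the gas phase.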